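`N#C[N:6]([CH3:9])[CH2:1][O:2]N`

A cyano group, a methyl group and a methylene group sit on the nitrogen N6 of the reactant in `N#C[N:6]([CH3:9])[CH2:1][O:2]N>>N[O:2][CH3:9].N#C[N:6]=[CH2:1]`. The methyl carbon is C9 and the methylene carbon is C1. C1 bears two hydrogens and is bonded to O2, and O2 carries an unlabelled amino nitrogen with two hydrogens of its own. Steps of two public data sets, computed anew, with the same pattern of forming, breaking and order-changing bonds between the same elements make up its class.

Every atom in the drawn structures is neutral, and one open-chain molecule gives two molecules. The heavy-atom chain of interest runs from C9 through N6 and C1 to O2, and the amino nitrogen lies beyond O2. C9 has N6 as its single neighbour among the heavy atoms, and the methyl carbon is the atom that changes partner in this step. The C9-N6 bond breaks and the new bond C9-O2 forms. This gives methoxyamine, `[CH3:9][O:2]N`, in which O2 bears the methyl group and the amino nitrogen. In the same step the O2-C1 bond breaks and C1-N6 rises to a double bond. This gives the imine `[CH2:1]=[N:6]C#N`, with a methylene end at C1 and the cyano group on N6. At the saddle point the reacting atoms C9, O2, C1 and N6 form a ring of four atoms. The three hydrogens stay on C9 throughout, and the two on C1 stay there as well. The bond from O2 to the amino nitrogen and the bond from N6 to the cyano group are carried through the step unchanged.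

Barriers from the minimum at the reactant end of the path, in electronic energy, in the gas phase, on geometries optimised at B3LYP-D3(BJ)/def2-SVP. Between B3LYP/def2-SVP and B3LYP-D3(BJ)/def2-SVP this step's barrier moves by -0.9 kcal/mol: from 73.0 kcal/mol to 72.1 kcal/mol. Of its class 143 steps are computed alike: for them that move has a median of -0.3 kcal/mol, and eight of ten lie between -1.0 kcal/mol and +0.3 kcal/mol: this step lies inside that span. The class's median move, -0.3 kcal/mol, is small: what counts on a next step of this class computed alike is the allowance: the barrier at B3LYP/def2-SVP with the median added came within 0.7 kcal/mol of the barrier at B3LYP-D3(BJ)/def2-SVP in eight of ten or more of these steps. For this step the sum is 72.7 kcal/mol and the barrier at B3LYP-D3(BJ)/def2-SVP 72.1 kcal/mol: 0.6 kcal/mol apart, within the allowance; without the median added the miss is 0.9 kcal/mol; this step is one of the 143 steps counted.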